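Ethyl, methyl, acetyl and cyanomethyl groups surround the reacting atoms in `CC/[N:4]=[C:1](\C)[N:8](CC#N)[C:3](C)=O>>CC[N:4](/[C:1](C)=[N:8]/CC#N)[C:3](C)=O`.

As drawn, from left to right, this step is a 1,3-shift of an acyl group between the two nitrogens of an amidine.

What does each reacting atom carry in the reactant? N8 has three single bonds: one to C1, one to the cyanomethyl group and one to C3. C3 is the carbonyl carbon of the acetyl group, and it bears a methyl group and the carbonyl oxygen. C1 bears a methyl group and stands between the two nitrogens. N4 bears the ethyl group and is double-bonded to C1.

Which bonds change? C3-N8 breaks and C3-N4 forms, which carries the acetyl group across from one nitrogen to the other. N8-C1 rises to a double bond. C1-N4 drops to a single bond.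

What is new in the product? N4 now bears the ethyl and acetyl groups, and N8 bears the cyanomethyl group and no acyl group.

On geometries from B3LYP-D3(BJ)/def2-SVP throughout: electronic energies in the gas phase, with barriers from the reactant at its lowest located minimum.

30.2 kcal/mol at B3LYP-D3(BJ)/def2-SVP, 29.6 kcal/mol at B3LYP-D3(BJ)/def2-TZVP: this step's barrier moves by -0.6 kcal/mol between the two.

For that change the class's median is +0.1 kcal/mol over 86 steps computed alike; eight of ten lie between -0.5 kcal/mol and +1.0 kcal/mol; this step lies under the lower end of that span.

A small median move, +0.1 kcal/mol: the allowance is what to mind; for a next step of this class computed alike, add the class's median to its barrier at B3LYP-D3(BJ)/def2-SVP and allow 0.9 kcal/mol either way for the barrier at B3LYP-D3(BJ)/def2-TZVP: in the class itself that held for eight of ten or more of the steps.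

Taken as it is, this step's barrier at B3LYP-D3(BJ)/def2-SVP misses the one at B3LYP-D3(BJ)/def2-TZVP by 0.6 kcal/mol; counting the median in, the sum is 30.3 kcal/mol, the distance 0.7 kcal/mol: within the allowance; for this one step adding the median widens the miss; that allowance is the span's longer side from the median: a step can lie beyond the end nearer the median and within the allowance.

This step belongs to the 86 steps counted.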